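I start with the drawing: `[CH:9](=[CH2:7])COc1c(cc(c[c:6]1)/N=N/c1ccc(cc1)S(=O)(=O)Nc1ccccn1)C(F)(F)F>>c1cccnc1NS(c1ccc(cc1)/N=N/c1c[c:6]2c(c(c1)C(F)(F)F)OC[CH:9][CH2:7]2)(=O)=O`. C6 is the ring carbon drawn as a radical, and it carries no hydrogen. The next ring carbon bears an oxygen, and that oxygen bears the allyl group. C9 and C7 are the double bond of that group, with C7 as the methylene end. A trifluoromethyl group sits on the ring carbon on the other side of the oxygen-bearing carbon. I commit to the bond changes: C7-C6 forms, and C7-C9 falls to a single bond.

Read left to right, the step is a six-membered ring closure by an aryl radical onto an allyl group.

The forecaster judged the aryl radical to be very reactive. It reasoned that the three-atom link must twist the allyl group to bring C7 over the radical orbital. That twist should add to the intrinsic barrier of the addition. It expected the trifluoromethyl group to help slightly by pushing the chain toward C6. The distant azo and sulfonamide groups should have little effect. It reasoned that a strong new bond should give an early transition state. It concluded that the forming C7-C6 bond should stay long there.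

Now I go to the saddle point. The computed structure has C7-C6 at 2.30 Å at the saddle and C7-C9 at 1.35 Å at the saddle. The forecast of 2.30 Å for C7-C6 turned out right to the printed digit. For comparison, I note a C7-C9 distance of 1.32 Å at the reactant end of the path. On the product side I note a C7-C9 separation of 1.48 Å in the path's last minimum, beside a C7-C6 distance of 1.51 Å at the path's product end.

Next I want the energy, so I fix the terms: numbers mean gas-phase electronic energy, counted from the starting minimum. Both energies and geometries stem from a neural network potential named OrbMol v2. The step needs an 8.0 kcal/mol barrier. The blind forecast of 8.0 kcal/mol for the barrier turned out right to the printed digit. What about the energy of the product? The calculation shows a -37.5 kcal/mol reaction energy, from one end of the path to the other. The barrier comes from a single initial conformer. The potential imitates ωB97M-V with def2-TZVPD.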